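`CC[C:5]#[N+:3][N-:1]C.FC(F)(F)[C:8]#[N:2]`

Look for two bonds that have to be made, C5-N2 and N1-C8, in this reaction as drawn: `CC[C:5]#[N+:3][N-:1]C.FC(F)(F)[C:8]#[N:2]>>CC[c:5]1[n:3][n:1](C)[c:8](C(F)(F)F)[n:2]1`. The step drawn here, read from left to right, is a 1,3-dipolar cycloaddition of a nitrile imine to a nitrile.

What are the two molecules on the left? In the nitrile imine, C5 carries an ethyl group and a triple bond to N3, N3 carries the formal positive charge, and N1 carries the formal negative charge and a methyl group. In its partner, the nitrile, C8 carries a trifluoromethyl group and a triple bond to N2, and N2 has no substituent.

And on the right? You find one neutral molecule, a triazole, with a ring of five atoms. Go round it from N1: N3, C5, N2, C8, and back to N1.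

Which bonds are gone? No pair of bonded atoms comes apart. C5 and N3 are triply bonded on the left and stand in the ring on the right with no triple bond between them, and the same goes for C8 and N2.

What surrounds the reacting atoms in the product? C5 and C8 each have two ring nitrogens and one carbon substituent as neighbours, and neither bears a hydrogen. N1 has three neighbours: N3, C8 and the methyl carbon. N2 has two: C5 and C8.

All energies are electronic energies in the gas phase; a reaction energy is the difference between the separate, relaxed molecules of the two sides; the geometries come from B3LYP-D3(BJ)/def2-SVP and stay the same at both levels. For this step the calculation gives a reaction energy of -94.5 kcal/mol at B3LYP-D3(BJ)/def2-SVP and of -85.9 kcal/mol at B3LYP-D3(BJ)/def2-TZVP: the reaction energy shifts by +8.6 kcal/mol. Among the 63 steps counted for this class, the shift has a median of +9.2 kcal/mol, eight of ten from +8.1 kcal/mol to +10.5 kcal/mol; among those counted, this step lies inside that span. For a further step of this class, the class's rule gives its reaction energy at B3LYP-D3(BJ)/def2-TZVP as the one at B3LYP-D3(BJ)/def2-SVP plus 9.2 kcal/mol, with a margin of 1.3 kcal/mol, that span's farthest reach from its median; what the margin covers is the shift's spread among the counted steps, not the error of either level. For this step the rule yields -94.5 kcal/mol plus 9.2 kcal/mol, that is -85.3 kcal/mol; at B3LYP-D3(BJ)/def2-TZVP the calculation gives -85.9 kcal/mol; 0.6 kcal/mol apart, inside the margin.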